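`[n:8]1c([n:7][c:1]([n:9]1-[c:3]1[c:11]([F:10])ccc[cH:4]1)-[c:5]1[cH:6]cccc1O)-c1ccc(C(F)(F)F)cc1O`

We begin with the neighbours of the fluorophenyl ring on N9, the two atoms of the triazole that flank it, and we draw the whole molecule: `[n:8]1c([n:7][c:1]([n:9]1-[c:3]1[c:11]([F:10])ccc[cH:4]1)-[c:5]1[cH:6]cccc1O)-c1ccc(C(F)(F)F)cc1O`

The ring turns about N9-C3. The source of both energies and geometries is OrbMol v2 (a neural network potential). Next to the axis, C11 bears a fluorine, C4 bears a hydrogen, C1 bears an aryl ring and N8 is bare. The step is the passage of two joined aromatic rings through one plane. Going through the plane brings C1 past C4 and N8 past C11.

The forecaster began from the hydroxyphenyl ring, which was thought to lie almost in the triazole plane, held there by a hydrogen bond from its hydroxyl to N7, with the hydrogen on C6 aimed straight at the moving ring. That contact, the forecaster judged, forced the fluorophenyl to stand well out of plane, almost edge-on to its neighbour, with attraction between the stacked faces and some conjugation with the triazole pulling it a little away from upright. In the flat form the forecaster placed the fluorine beside N8, where little crowding was foreseen and only a small charge for the repelling lone pairs of fluorine and nitrogen. The serious contact was placed on the other side, where the hydrogen on C4 drove into the C6 side of the hydroxyphenyl, which had to twist away, weakening both its hydrogen bond and its conjugation while the bonds at N9 and C1 splayed outward. Some of that cost, the forecaster reasoned, came back as better conjugation between the fluorophenyl and the triazole, and the ring was allowed to pass slightly bent. The verdict was a moderate barrier, above that of a simple aryl azole, for the buttressing neighbour and the sacrificed hydrogen bond.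

Now the calculation goes on the board. The twist about N9-C3 moves from about 60° through 5° in the transition state to about 65°. For the twist at the start the forecast came to 68°, about 8° too wide. The torsion C1-N9-C3-C11 is 174° at the transition state. Where C1 passes C4, C5···H4 closes to 2.30 Å in the transition state. At the saddle point, where N8 meets C11, N8···F10 is down to 2.57 Å. A turn about C1-C5 comes with the motion. The angle C1-N9-C3 is 128° before the turn, 131° in the transition state and 128° after the turn. The potential approximates ωB97M-V in def2-TZVPD. We now turn to the energies. The zero is the first minimum, in gas-phase electronic energy, except where stated. We find a climb of 7.8 kcal/mol in electronic energy to the saddle point. The barrier rests on a single starting conformer. For the barrier in electronic energy the guess was 9.0 kcal/mol, 1.2 kcal/mol too high. We enter 8.4 kcal/mol as the free energy of activation at 298 K (Grimme's treatment of low modes). We add a return barrier of 6.4 kcal/mol in electronic energy. The end lies 1.4 kcal/mol above the start in electronic energy. The free energy of the step at 298 K comes to 1.2 kcal/mol. Only this passage was computed, not the one that brings C1 past C11.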